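`C[C:7](C)=[O+:9][O-:5].FC(F)(F)CC[SH:6]`

Two methyl groups sit on the reacting carbon C7 of `C[C:7](C)=[O+:9][O-:5]`, whose chain of C7, O9 and O5 ends in the oxygen O5 with the formal negative charge, while O9 bears the formal positive charge. In `FC(F)(F)CC[SH:6]` the hydrogen H6 sits on the sulfur S6, and two methylene groups separate S6 from the trifluoromethyl group. The product side is one molecule, `C[C:7](C)([O:9][OH:5])[S:6]CCC(F)(F)F`. The step drawn here, read from left to right, is an addition of the S-H bond of a single thiol molecule across a carbonyl oxide, computed in the gas phase. Neither C7 nor O5 bears a hydrogen in the carbonyl oxide. Two bonds are new on the product side. C7-S6 forms, joining the carbon of the carbonyl oxide to the sulfur of the thiol. O5-H6 forms, placing the thiol's hydrogen on the terminal oxygen. One drawn bond is gone: S6-H6 breaks, and S6 carries no hydrogen on the product side. C7-O9 drops to a single bond, and the product is drawn with no formal charge on O9 or O5. O5 now ends a hydroperoxy group attached through O9 to C7, and S6 is a thioether sulfur bridging C7 and a methylene carbon. The class is one in which two molecules become one; energies, geometries and harmonic frequencies alike come from B3LYP-D3(BJ)/def2-SVP, gas phase; for both reaction energies the reactant side's energy is taken off the product side's: a difference between the separate, relaxed molecules of the two sides; each species counts as an ideal gas at 1 atm, 298.15 K; what is called the entropy term is minus the temperature times the change of entropy: plus where entropy is lost, minus where it is gained. This step's reaction energy: -42.0 kcal/mol in electronic energy, -24.6 kcal/mol in free energy; the correction is +17.4 kcal/mol. By itself the entropy term is +13.4 kcal/mol: of two molecules' translation and rotation only one molecule's is left in the product; the remaining +4.0 kcal/mol of the correction comes from zero-point energy and thermal enthalpy. Leaving the class aside and counting all 30,148 computed steps in which two molecules become one, none larger than 28 non-hydrogen atoms, +18.1 kcal/mol is the median correction, and from +16.0 kcal/mol to +19.8 kcal/mol lie four in five; for a similar step of a class not counted here the rule by the count of molecules says: add 18.1 kcal/mol to its electronic reaction energy; margin 2.1 kcal/mol. That count is mostly of cycloadditions, though, and a whole class of any kind can lie outside its margin, often at about 15 kcal/mol. +17.8 kcal/mol is the median correction of 92 counted steps of this one class; four in five of them lie from +17.0 kcal/mol to +19.1 kcal/mol; this step lies inside that range. On a further step of the class the estimate of the reaction energy in free energy is its electronic reaction energy plus 17.8 kcal/mol, with a margin of 1.3 kcal/mol (how far that range reaches from its median: at least four in five of the counted steps stay within that margin); neither margin says how accurate a reaction energy is at this level: each measures the spread of the correction. On this step, by the count of molecules alone, -42.0 kcal/mol plus 18.1 kcal/mol gives -23.9 kcal/mol, which lies 0.7 kcal/mol from the computed -24.6 kcal/mol: inside the count's margin of 2.1 kcal/mol. The class's rule on this step: -42.0 kcal/mol plus 17.8 kcal/mol gives -24.2 kcal/mol, which lies 0.4 kcal/mol from the computed -24.6 kcal/mol, inside the class's margin of 1.3 kcal/mol; on this step the class's rule is the closer of the two.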